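The bonds at stake in `c1ccc(C[N+:5](=[CH2:3])[CH-:6]/[CH:10]=[CH:4]\[CH3:1])cc1>>c1ccc(C[N:5]([CH3:3])/[CH:6]=[CH:10]\[CH:4]=[CH2:1])cc1` are H1-C1, which has to break, and H1-C3, which has to form. As drawn, from left to right, this step is a [1,6] shift of hydrogen from a methyl group, cis to the dipole on the far carbon of the vinyl group, to the methylene end of a vinyl azomethine ylide, giving an N-methyl-1-aminodiene.

The drawing locates the two carbons. C1 is the methyl carbon on C4, and C3 is the methylene carbon on N5, which also carries the benzyl group. The hydrogen therefore moves between the two ends of a chain of six atoms: C1, C4, C10, C6, N5 and C3. N5 bears a formal positive charge and C6 a formal negative one, and the product as drawn has neither. The skeleton has to reorganise as well: N5-C3 and C4-C10 each drop to a single bond, while C1-C4 and C10-C6 each rise to a double bond.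

Three questions are open. Where does the hydrogen stand at the transition state, how far has each of its two bonds come, and what has the skeleton done by then?

From here on, by bond order is meant the Wiberg bond order in the IAO basis, by charge the IAO charge, at B3LYP-D3(BJ)/def2-SVP. The optimised saddle point has 1.53 Å for H1-C3 and 1.27 Å for H1-C1 at the transition state, and these distances can be set beside H1-C1 at 1.12 Å at the reactant end of the path and H1-C3 at 1.11 Å at the product end of the path. The bond orders of the two partners of the hydrogen are H1-C1 with a bond order of 0.59 at the transition state and H1-C3 with a bond order of 0.34. At the transition state, H1-C1 and H1-C3 are about equally far along. The saddle point is early.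

In the skeleton, the two bonds bound for single character stand at N5-C3 with a bond order of 1.24 at the transition state and C4-C10 with a bond order of 1.49. The two bound for double character stand at C1-C4 with a bond order of 1.28 and C10-C6 with a bond order of 1.40. Along the path the bonds change in one stage.

What charge does the hydrogen carry in transit? The calculation has H1 with a charge of 0.13 e at the reactant end of the path, beside H1 with a charge of 0.13 e at the transition state.

Now the energies: what follows is free energy (harmonic, 1 M) at ωB97M-V/def2-TZVP on geometries from B3LYP-D3(BJ)/def2-SVP in the gas phase, with each barrier counted from the minimum at the reactant end of the path, wherever nothing else is named. The climb to the saddle point comes out as a 5.0 kcal/mol barrier in free energy (harmonic, 1 M) above the minimum at the reactant end of the path at ωB97M-V/def2-TZVP//B3LYP-D3(BJ)/def2-SVP in the gas phase. The step closes with a reaction energy that comes to -26.0 kcal/mol in free energy (harmonic, 1 M) between the minima at the two ends of the path at ωB97M-V/def2-TZVP//B3LYP-D3(BJ)/def2-SVP in the gas phase.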